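As drawn, `[CH2:7]=[N+:8]([O-:6])c1ccccc1` carries a phenyl group on the positively charged N8, which is doubly bonded to the unsubstituted methylene carbon C7 and singly bonded to the negatively charged O6. Its partner `[CH:3]#[C:2]C(F)(F)F` is a terminal alkyne: C2 bears the trifluoromethyl group, and C3 bears only a hydrogen. The product `FC(F)(F)C1=CCN(c2ccccc2)O1` is a five-membered heterocycle, and comparing the two sides of `c1ccc([N+:8](=[CH2:7])[O-:6])cc1.FC(F)(F)[C:2]#[CH:3]>>FC(F)(F)[C:2]1=[CH:3][CH2:7][N:8](c2ccccc2)[O:6]1` shows what has to happen. C7-C3 forms and O6-C2 forms, so the methylene carbon ends up joined to the hydrogen-bearing alkyne carbon, and the oxygen to the carbon that holds the trifluoromethyl group. C7-N8 drops to a single bond, while the triple bond between C3 and C2 is drawn as a double bond in the product. At the saddle point the reacting atoms form a ring of five atoms.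

The saddle point and the minima on both sides were optimised at B3LYP-D3(BJ)/def2-SVP in the gas phase; the two other levels considered are single points on those structures. How high is the barrier at the level of the optimisation, what does each further level give for it, and what does each give for the reaction energy? On conventions, what follows is electronic energy at B3LYP-D3(BJ)/def2-SVP in the gas phase wherever nothing else is named, with each barrier counted from the separated molecules.

For the level of the optimisation, the calculation gives a 0.3 kcal/mol barrier in electronic energy above the separated molecules at B3LYP-D3(BJ)/def2-SVP in the gas phase. The ring closure comes with a reaction energy of -58.4 kcal/mol in electronic energy between the separate, relaxed molecules of the two sides at B3LYP-D3(BJ)/def2-SVP in the gas phase.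

Turning to the next level, the same saddle point has a 1.7 kcal/mol barrier in electronic energy above the separated molecules at M06-2X/6-31G(d)//B3LYP-D3(BJ)/def2-SVP in the gas phase. As for the shift, going from B3LYP-D3(BJ)/def2-SVP to M06-2X/6-31G(d)//B3LYP-D3(BJ)/def2-SVP, in electronic energy in the gas phase, raises the barrier, counted from the separated molecules, by 1.4 kcal/mol. The accompanying value for the whole step is a reaction energy of -63.5 kcal/mol in electronic energy between the separate, relaxed molecules of the two sides at M06-2X/6-31G(d)//B3LYP-D3(BJ)/def2-SVP in the gas phase.

The third level yields a reaction energy of -56.2 kcal/mol in electronic energy between the separate, relaxed molecules of the two sides at ωB97X-D/def2-TZVP//B3LYP-D3(BJ)/def2-SVP in the gas phase. For the approach of the two molecules it returns an 8.0 kcal/mol barrier in electronic energy above the separated molecules at ωB97X-D/def2-TZVP//B3LYP-D3(BJ)/def2-SVP in the gas phase. Set against the level of the optimisation, going from B3LYP-D3(BJ)/def2-SVP to ωB97X-D/def2-TZVP//B3LYP-D3(BJ)/def2-SVP, in electronic energy in the gas phase, raises the barrier, counted from the separated molecules, by 7.7 kcal/mol.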